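`CC[N+:8](=[CH2:2])[C-:7](C#N)[C:9](CC(=O)OC)=[O:1]`

One group separates the two reactions: the substituent on C9 is a (methoxycarbonyl)methyl group in one member and a trifluoromethyl group in the other. The first places a methylene carbon between C9 and the ester group, and the second has a carbon with three fluorine atoms bonded directly to C9. The (methoxycarbonyl)methyl member is drawn as `CC[N+:8](=[CH2:2])[C-:7](C#N)[C:9](CC(=O)OC)=[O:1]>>CC[N:8]1[CH2:2][O:1][C:9](CC(=O)OC)=[C:7]1C#N`, and the trifluoromethyl member as `CC[N+:8](=[CH2:2])[C-:7](C#N)[C:9](C(F)(F)F)=[O:1]>>CC[N:8]1[CH2:2][O:1][C:9](C(F)(F)F)=[C:7]1C#N`.

Everything else is shared. N8 bears an ethyl group and the methylene carbon C2, with a formal positive charge on N8. C7 bears the cyano group and a formal negative charge, and it is bonded to N8 and to C9. O1 is the carbonyl oxygen on C9. The open chain runs from C2 through N8, C7 and C9 to O1, and C2-O1 forms between its two ends. The product carries a five-membered ring of one nitrogen, one oxygen and three carbons. In the drawing, C9-O1 drops to a single bond, C7-C9 rises to a double bond and N8-C2 drops to a single bond.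

The varied group therefore stands on C9, an atom that acquires no new neighbour but is bonded directly to O1, one end of the new bond. What does a change at this position do to the barrier? What do the two transition states look like at C2 and O1? Where does each member's step end?

Unless the sentence names something else, read every energy as electronic energy at ωB97M-V/def2-TZVP on geometries from B3LYP-D3(BJ)/def2-SVP in the gas phase and every barrier as measured from the reactant at its lowest located minimum. In the calculation, going from the trifluoromethyl member to the (methoxycarbonyl)methyl member lowers the barrier in electronic energy above the reactant at its lowest located minimum at ωB97M-V/def2-TZVP//B3LYP-D3(BJ)/def2-SVP in the gas phase by 1.1 kcal/mol, from 8.6 kcal/mol to 7.5 kcal/mol.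

The next question concerns the transition states themselves. By bond order is meant the Wiberg bond order in the IAO basis, by charge the IAO charge, at B3LYP-D3(BJ)/def2-SVP. Placed on the path from open chain to ring, the transition state is early in both members. The new bond joins C2 to O1, and O1 is the atom beside the carbon that bears the varied group. What charges do these two atoms carry at this point in each member? For this pair, the two members are about the same in the charge on C2 and the charge on O1, all at the transition state.

The end of the step sets each ring against its open chain. With the ring closed, the reaction energy in electronic energy between the reactant and the product, each at its lowest located minimum at ωB97M-V/def2-TZVP//B3LYP-D3(BJ)/def2-SVP in the gas phase for the trifluoromethyl member, -6.3 kcal/mol, is higher than that for the (methoxycarbonyl)methyl member, -7.7 kcal/mol.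

The method used for the geometries gives its own pair of barriers: the barrier in electronic energy above the reactant at its lowest located minimum at B3LYP-D3(BJ)/def2-SVP in the gas phase for the (methoxycarbonyl)methyl member, 8.4 kcal/mol, is lower than that for the trifluoromethyl member, 10.2 kcal/mol.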